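How large is the barrier of this step in two kinds of calculation, and what do I allow for on a next step of the same class?

Let us read the groups at the reacting atoms off the drawing: `O=[c:6]1[o:1][c:2](-c2ccc(C3CCCC3)cc2)[n:9][s:3]1>>O=[C:6]=[O:1].c1cc([C:2]#[N+:9][S-:3])ccc1C1CCCC1`. The step drawn here, read from left to right, is a loss of carbon dioxide from a 1,3,4-oxathiazol-2-one to a nitrile sulfide.

The reactant, `O=[c:6]1[o:1][c:2](-c2ccc(C3CCCC3)cc2)[n:9][s:3]1`, has a ring of five atoms, and in ring order they are C6, O1, C2, N9 and S3. C6 carries an oxygen outside the ring as a carbonyl group, and within the ring it is bonded to O1 and S3. C2 is bonded to O1 and N9 within the ring, and its third neighbour is a benzene ring. That benzene ring carries a cyclopentyl group in the para position, and no bond of the benzene ring or the cyclopentyl group changes in this step. N9 has only C2 and S3 as neighbours, and S3 has only N9 and C6. No ring atom bears a hydrogen.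

Two bonds break, C2-O1 and S3-C6, and the ring opens into two fragments. One fragment holds C6, O1 and the carbonyl oxygen, and it leaves as carbon dioxide, `O=[C:6]=[O:1]`. C6-O1 rises to a double bond, so C6 now bears two double bonds to oxygen. The other fragment is the nitrile sulfide, `[S-:3][N+:9]#[C:2]c1ccc(C2CCCC2)cc1`. There C2 bears the aryl group and C2-N9 is drawn as a triple bond. N9 carries a formal positive charge, and S3 is terminal, bonded to N9 alone, with a formal negative charge.

Barriers from the reactant at its lowest located minimum, in electronic energy, in the gas phase, on geometries optimised at B3LYP-D3(BJ)/def2-SVP. This step's barrier is 39.8 kcal/mol at M06-2X/def2-TZVP and 40.9 kcal/mol at ωB97M-V/def2-TZVP: it moves by +1.1 kcal/mol. Of its class 170 steps are computed alike: for them that move has a median of +1.1 kcal/mol, and eight of ten lie between +0.7 kcal/mol and +1.2 kcal/mol: this step lies inside that span. Add the class's median to a barrier at M06-2X/def2-TZVP: in eight of ten or more of these steps the sum lay within 0.4 kcal/mol of the barrier at ωB97M-V/def2-TZVP; on a next step of the class allow for as much. On this step itself 39.8 kcal/mol with the median added gives 40.9 kcal/mol, 0.0 kcal/mol from the 40.9 kcal/mol at ωB97M-V/def2-TZVP: within that allowance; without the median added the miss is 1.1 kcal/mol; this step is itself among the 170 steps counted.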